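How do the atoms of these two molecules connect in this step, and how high is its barrier?

Start with the groups on the reacting atoms, as drawn: `CO[C:1]([CH:6]=[CH2:8])=[CH2:9].COC(=O)[C:7](Cl)=[CH2:5]>>COC(=O)[C@:7]1(Cl)[CH2:9][C:1](OC)=[CH:6][CH2:8][CH2:5]1`

As drawn, from left to right, this step is a Diels-Alder reaction.

Take the diene first. It is the four-carbon chain C9, C1, C6, C8, with the double bonds C1-C9 and C6-C8 joined by the single bond C6-C1. Both ends of the chain, C9 and C8, are methylene ends, each with two hydrogens. The inner atom C1 carries a methoxy group, and the other inner atom, C6, carries one hydrogen. The second molecule has one carbon-carbon double bond, C5-C7. C5 is a methylene end with no substituent. C7 carries a chlorine atom and a methyl ester group, attached through its carbonyl carbon, so both substituents of this molecule stand on one reacting atom.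

Now the bonds. Two new bonds form: C8-C5 joins a methylene end of the diene to the methylene end of the other molecule, and C9-C7 joins the other diene end to the substituted carbon. C6-C1 rises to a double bond. C8-C6 drops to a single bond, C1-C9 drops to a single bond, and C5-C7 drops to a single bond. At the saddle point the reacting atoms form a ring of six atoms, and the shape there is endo, with the ester's carbonyl group s-cis to the C5-C7 double bond.

The product holds a new six-membered carbon ring. C7 now bears the chlorine atom, the ester group and two ring bonds, and C1 keeps its methoxy group on the ring double bond.

On geometries from B3LYP-D3(BJ)/def2-SVP throughout: electronic energies in the gas phase, with barriers from the separated molecules. -11.8 kcal/mol: by so much this step's barrier moves from B3LYP/def2-SVP, 22.3 kcal/mol, to B3LYP-D3(BJ)/def2-SVP, 10.5 kcal/mol. Over 3,831 steps of the class, computed alike, that change has a median of -10.5 kcal/mol; its middle eight tenths run from -12.3 kcal/mol to -9.0 kcal/mol: this step lies inside that span. A next step of this class computed alike: its barrier at B3LYP/def2-SVP plus the class's median, give or take 1.8 kcal/mol, is what to expect at B3LYP-D3(BJ)/def2-SVP: it held in eight of ten or more of these steps. For this step too the sum came within the allowance: 11.8 kcal/mol, 1.3 kcal/mol from its barrier at B3LYP-D3(BJ)/def2-SVP. B3LYP-D3(BJ)/def2-SVP puts this step's barrier too low: on the same geometries ωB97M-V/def2-TZVP gives 18.9 kcal/mol.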